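`O=[S@:3]1[O:7][CH2:2][CH:4]=[CH:8][C@@H:9]1c1ncco1`

A: What happens to this ring of sulfur, oxygen and carbon when it gives up its sulfur dioxide?

B: Good place to begin, and we can go slowly. The bonds change in one ring of atoms, so walk round it: S3, O7, C2, C4, C8, C9, and back to S3. That makes six atoms. S3 is the sulfur. It holds O7 and C9 by single bonds, and it carries another oxygen outside the ring through a double bond. C2 is a methylene carbon. C4 and C8 share the ring's one carbon-carbon double bond. C9 bears one hydrogen and a five-membered ring with nitrogen and oxygen in it. Here is the reaction as drawn, with the same labels on both sides of the arrow: `O=[S@:3]1[O:7][CH2:2][CH:4]=[CH:8][C@@H:9]1c1ncco1>>O=[S:3]=[O:7].c1coc(/[CH:9]=[CH:8]/[CH:4]=[CH2:2])n1`.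

As drawn, from left to right, this step is a retro-hetero-Diels-Alder loss of sulfur dioxide from a sultine to a diene.

Now compare the two sides atom by atom. Every atom of the ring is still there on the right: S3 and O7 in one product, and C2, C4, C8 and C9 in the other. Two bonds break, C9-S3 and C2-O7. In the small product, O7-S3 rises to a double bond. In the carbon chain, C9-C8 rises to a double bond and C4-C2 rises to a double bond, while C8-C4 drops to a single bond. The five-membered ring on C9 keeps its bonds as drawn.

That is all the drawing can tell us, so we turn to the calculation and follow the path from the reactant end to the product end. Two conventions come with it. Barriers are counted from the minimum at the reactant end of the path; unless something else is named they are given in electronic energy, in the gas phase, at B3LYP-D3(BJ)/def2-SVP. Also, by bond order is meant the Wiberg bond order in the IAO basis, by charge the IAO charge.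

Put your eye on the two breaking bonds, C9-S3 and C2-O7: at 4% of the stretch of the path in which the bonds change the electronic energy at B3LYP-D3(BJ)/def2-SVP in the gas phase is 1.7 kcal/mol above the minimum at the reactant end of the path, with C9-S3 at 2.10 Å (bond order 0.64), C2-O7 at 1.46 Å (0.90).

The path runs in one stage.

Where does the transition state lie? The transition state comes at 48% of the stretch of the path in which the bonds change.

How high is it? The calculation gives a 13.2 kcal/mol barrier in electronic energy above the minimum at the reactant end of the path at B3LYP-D3(BJ)/def2-SVP in the gas phase. Beside that number stands a 21.4 kcal/mol barrier in electronic energy above the minimum at the reactant end of the path at ωB97M-V/def2-TZVP//B3LYP-D3(BJ)/def2-SVP in the gas phase.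

How far have the bond changes come at that saddle point? Judged by how far the bond changes have come at the transition state, 54% on average (under 40% early, over 60% late), the transition state is central; the per cent of the stretch says where it lies on the way, which is another measure.

Now read C9-S3 and C2-O7 again: at 49% of the stretch of the path in which the bonds change the electronic energy at B3LYP-D3(BJ)/def2-SVP in the gas phase is 13.2 kcal/mol above the minimum at the reactant end of the path, with C9-S3 at 2.49 Å (bond order 0.29), C2-O7 at 1.89 Å (0.45).

At 49% of that stretch the path is not yet at its end: the energy there lies 12.4 kcal/mol above the minimum at the product end of the path. Then comes a reaction energy of 0.8 kcal/mol in electronic energy between the minima at the two ends of the path at B3LYP-D3(BJ)/def2-SVP in the gas phase.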